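In `C[n:9]1[n:1][n:3][c:6](-c2ccccc2-c2ccncc2)[n:2]1>>C[N-:9][N+:2]#[C:6]c1ccccc1-c1ccncc1.[N:1]#[N:3]`, a methyl group sits on N9 of the reactant and a phenyl ring sits on C6. That phenyl ring carries a pyridine ring on the carbon ortho to C6, joined through the pyridine carbon opposite the pyridine nitrogen. As drawn, from left to right, this step is a loss of dinitrogen from a 2,5-disubstituted tetrazole to a nitrile imine.

The tetrazole ring of the reactant has five members, four nitrogens and one carbon, bonded in the sequence N9, N1, N3, C6, N2 and back to N9. N1, N2 and N3 carry no substituent. Between the methyl-bearing N9 and the aryl-bearing C6 stands N2 alone on one side of the ring, and the pair N1 and N3 on the other.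

Two ring bonds break, C6-N3 and N9-N1, and these two breaks release the pair N1 and N3 from the ring as one unit. That unit is dinitrogen, with N1-N3 drawn as a triple bond. The remaining atoms C6, N2 and N9 form an open chain in the nitrile imine: C6-N2 is drawn as a triple bond, C6 bears the aryl group, N2 bears a formal positive charge, and N9, still attached to N2, bears the methyl group and a formal negative charge. No atom of the phenyl or pyridine ring appears among the atoms whose bonds change.

Geometries from B3LYP-D3(BJ)/def2-SVP; on them electronic energies in the gas phase, barriers from the reactant at its lowest located minimum. The barrier of this step: 42.5 kcal/mol at B3LYP/def2-SVP; 42.0 kcal/mol at B3LYP-D3(BJ)/def2-SVP; the move, -0.5 kcal/mol. Over 171 steps of the class, computed alike, that change has a median of -0.1 kcal/mol; its middle eight tenths run from -0.6 kcal/mol to +0.2 kcal/mol: this step lies inside that span. A small median move, -0.1 kcal/mol: what counts on a next step of this class computed alike is the allowance, 0.5 kcal/mol around the barrier at B3LYP/def2-SVP with the median added: it held in eight of ten or more of these steps. For this step the sum is 42.4 kcal/mol and the barrier at B3LYP-D3(BJ)/def2-SVP 42.0 kcal/mol: 0.4 kcal/mol apart, within the allowance; taken as it is, the barrier at B3LYP/def2-SVP misses that at B3LYP-D3(BJ)/def2-SVP by 0.5 kcal/mol; this step is itself among the 171 steps counted.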